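`[CH2:8]=[CH:7][CH2:4][O:2][CH:9]=[CH2:3]>>[CH2:8]([CH:7]=[CH2:4])[CH2:3][CH:9]=[O:2]`

`F[C:9]([O:2][CH2:4][CH:7]=[CH2:8])=[CH2:3]>>F[C:9](=[O:2])[CH2:3][CH2:8][CH:7]=[CH2:4]`

As drawn, from left to right, either reaction is a Claisen-type [3,3]-sigmatropic rearrangement of an allyl vinyl or allyl aryl ether, sulfide or amine.

What stays the same in the hydrogen member and the fluoro member: an allyl group, C4, C7 and C8, sits on O2 through C4, and a vinyl unit, C9 and C3, sits on O2 through C9. In both, a new bond forms between C3 and C8, the two methylene ends, and the O2-C4 bond breaks. Along the way, C9-O2 rises to a double bond, C3-C9 drops to a single bond, C4-C7 rises to a double bond and C7-C8 drops to a single bond. The one changed group is on C9: hydrogen in the hydrogen member, fluorine in the fluoro member. C9 neither gains nor loses a bonded partner, and it stands next to C3, which gains one, and next to O2, which loses one. The hydrogen member's product is an aldehyde, the fluoro member's an acyl fluoride; in each, C9 is linked through C3 and C8 to the new alkene of C7 and C4.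

The energies at both levels rest on the geometries optimised at B3LYP-D3(BJ)/def2-SVP; either member's barrier starts from the reactant at its lowest located minimum; a gap is called only where it is larger than 1.0 kcal/mol; the kind of energy and the medium stay the same throughout: electronic energy, in the gas phase. At M06-2X/def2-TZVP the barrier is 34.3 kcal/mol for the hydrogen member and 24.7 kcal/mol for the fluoro member; between the two lies a gap of 9.6 kcal/mol, the fluoro member being the lower. At ωB97M-V/def2-TZVP one finds a barrier of 33.4 kcal/mol for the hydrogen member and of 23.3 kcal/mol for the fluoro member; the fluoro member's is the lower by 10.1 kcal/mol. With the change of level the hydrogen member's barrier moves by -0.9 kcal/mol and the fluoro member's by -1.4 kcal/mol; the gap, the fluoro member's barrier less the hydrogen member's, goes from -9.6 kcal/mol to -10.1 kcal/mol: a move of 0.5 kcal/mol. For the 1,459 pairs counted in this class, which 1,490 reactions make up, by size, the median move is 1.2 kcal/mol for a barrier and 0.2 kcal/mol for a gap, and eight gaps of ten move by 0.4 kcal/mol or less; 820 of the pairs have a gap that is called at M06-2X/def2-TZVP: at ωB97M-V/def2-TZVP the order is kept in 753 of these, turned round in none and too close to call in 67; the count takes in this pair too. Should a further pair of this class come up, the gap at ωB97M-V/def2-TZVP is usually found within 0.4 kcal/mol of the gap at M06-2X/def2-TZVP; a single barrier is another matter: its median move, 1.2 kcal/mol, is at least twice the gap's, 0.2 kcal/mol; these numbers are on the change of level alone, not on how true either level is. This pair's own move of the gap, 0.5 kcal/mol, lies beyond the 0.4 kcal/mol that covers eight cases of ten; and the order stands: the lower barrier is the fluoro member's at M06-2X/def2-TZVP and at ωB97M-V/def2-TZVP.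

How often such an estimate holds was counted on some computed cases of the class; for further cases it may hold less often.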